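`CC[C:7]#[N+:8][O-:9].C[C:4](F)=[CH2:3]`

Bonds to be made: C7-C4 forms and O9-C3 forms. Those are the only two new bonds, and no bond breaks outright. The partners are `CC[C:7]#[N+:8][O-:9]`, whose C7, N8 and O9 sit in a row with a formal plus on N8 and a formal minus on O9, and `[CH2:3]=[C:4](C)F`, where C4 carries the methyl group and the fluorine while C3 is the plain methylene end. Labelled reaction for reference: `CC[C:7]#[N+:8][O-:9].C[C:4](F)=[CH2:3]>>CC[C:7]1=[N:8][O:9][CH2:3][C@@:4]1(C)F`. In the drawn structures C7-N8 goes from a triple bond to a double bond, and C4-C3 drops to a single bond. The product `CC[C:7]1=[N:8][O:9][CH2:3][C@@:4]1(C)F` has a five-membered ring as drawn, with C4 now a stereocentre bearing methyl, fluorine, C3 and C7. At the saddle point the reacting atoms C7, N8, O9, C3 and C4 form a ring of five atoms.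

Note to self on conventions: barriers are counted from the separated molecules; unless something else is named they are given in electronic energy, in the gas phase, at B3LYP-D3(BJ)/def2-SVP. The saddle point and the minima on both sides were optimised at that level only; every other level below is a single point on those geometries.

How high is the climb at the geometry's own level, and what comes back on ring closure? Computed there is a 14.5 kcal/mol barrier in electronic energy above the separated molecules at B3LYP-D3(BJ)/def2-SVP in the gas phase. The other side of the step comes out with a reaction energy of -40.0 kcal/mol in electronic energy between the separate, relaxed molecules of the two sides at B3LYP-D3(BJ)/def2-SVP in the gas phase.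

What do the other levels make of this same saddle point? Start with the one that keeps the basis set of the geometry. On those geometries it yields an 18.5 kcal/mol barrier in electronic energy above the separated molecules at ωB97X-D/def2-SVP//B3LYP-D3(BJ)/def2-SVP in the gas phase. As for the shift, set against B3LYP-D3(BJ)/def2-SVP, ωB97X-D/def2-SVP//B3LYP-D3(BJ)/def2-SVP raises the barrier, counted from the separated molecules, by 3.9 kcal/mol, both in electronic energy in the gas phase. Next basis set under the same name: the calculation finds a 19.5 kcal/mol barrier in electronic energy above the separated molecules at ωB97X-D/6-311+G(d,p)//B3LYP-D3(BJ)/def2-SVP in the gas phase, and set against B3LYP-D3(BJ)/def2-SVP, ωB97X-D/6-311+G(d,p)//B3LYP-D3(BJ)/def2-SVP raises the barrier, counted from the separated molecules, by 5.0 kcal/mol, both in electronic energy in the gas phase. Then the third basis set, which has a 21.5 kcal/mol barrier in electronic energy above the separated molecules at ωB97X-D/def2-TZVP//B3LYP-D3(BJ)/def2-SVP in the gas phase. Here set against B3LYP-D3(BJ)/def2-SVP, ωB97X-D/def2-TZVP//B3LYP-D3(BJ)/def2-SVP raises the barrier, counted from the separated molecules, by 6.9 kcal/mol, both in electronic energy in the gas phase. Its energy of reaction is a reaction energy of -41.3 kcal/mol in electronic energy between the separate, relaxed molecules of the two sides at ωB97X-D/def2-TZVP//B3LYP-D3(BJ)/def2-SVP in the gas phase.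

Remaining level on my list: I get a 19.8 kcal/mol barrier in electronic energy above the separated molecules at M06-2X/6-311+G(d,p)//B3LYP-D3(BJ)/def2-SVP in the gas phase. For the comparison, set against B3LYP-D3(BJ)/def2-SVP, M06-2X/6-311+G(d,p)//B3LYP-D3(BJ)/def2-SVP raises the barrier, counted from the separated molecules, by 5.3 kcal/mol, both in electronic energy in the gas phase.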